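What could the forecaster see? The structures, the bonds that change, the level, the medium and the question. And what not? Any number of the calculation. I begin in the same place, with the reaction as drawn: `Cn1cc(Cl)[n:3][c:4]1[N:6]=[N+:1]=[N-:2]>>Cn1cc(Cl)[n:3]2[c:4]1[n:6][n:1][n:2]2`.

As drawn, from left to right, this step is an azide-tetrazole ring closure.

I read the left side atom by atom. The five-membered ring holds two nitrogens. One carries a methyl group. The other is N3, and it carries nothing. The carbon next to N3 on one side bears the chlorine. On the other side stands C4, between the two ring nitrogens. C4 carries the azide chain. That chain runs N6, N1, N2, and N2 is its free end.

Now the right side. One bond forms, N3-N2. It ties the end of the chain back to the ring, so a second ring closes. The product has two fused five-membered rings. Nothing breaks as drawn. Three further bonds change only in order, and I leave those to the calculation.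

Now the forecaster's reasoning, step by step. The forecaster pictured the lone pair on N3 attacking N2 as the chain bent. It reasoned that bending the chain would be the main source of the barrier. The forecaster thought the chlorine would make that lone pair less available and raise the barrier slightly. It judged that the methyl group would push the other way only weakly. The chain would have to rotate toward N3 beforehand, and that should add a small amount. From these costs the forecaster guessed one figure for the barrier.

The geometry came next. The forecaster expected a strongly bent chain at the transition state. It expected N3-N2 to be partly bonded there and short of its final length. It guessed one distance for that bond. The forecaster concluded that the transition state would be central.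

That is the whole forecast. I set it down and turn to the calculation.

I need the energy convention. What follows is free energy (harmonic, 1 atm) at ωB97M-V/def2-TZVP on geometries from B3LYP-D3(BJ)/def2-SVP in the gas phase wherever nothing else is named, with each barrier counted from the reactant at its lowest located minimum.

How high is the climb? The calculation gives a 26.0 kcal/mol barrier in free energy (harmonic, 1 atm) above the reactant at its lowest located minimum at ωB97M-V/def2-TZVP//B3LYP-D3(BJ)/def2-SVP in the gas phase.

The blind forecast of 22.0 kcal/mol for the barrier in free energy (harmonic, 1 atm) above the reactant at its lowest located minimum at ωB97M-V/def2-TZVP//B3LYP-D3(BJ)/def2-SVP in the gas phase came out 4.0 kcal/mol too low.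

How do the two sides compare? For them I get a reaction energy in free energy (harmonic, 1 atm) between the separate, relaxed molecules of the two sides at ωB97M-V/def2-TZVP//B3LYP-D3(BJ)/def2-SVP in the gas phase that comes to 10.0 kcal/mol.

How many stages lie between them? The path has a single stage.

Now the new bond. Where does it end up? The closed ring has an N3-N2 distance of 1.36 Å at the product end of the path. Going back along the path, I find an N3-N2 distance of 1.86 Å at the transition state.

The forecast of 1.95 Å for N3-N2 came out 0.09 Å too long, which counts as a hit.

Before I go on to electrons, I fix the terms. Bond orders are Wiberg bond orders in the IAO basis and charges are IAO charges, at B3LYP-D3(BJ)/def2-SVP.

I take the charges on the two atoms that bond, each beside its starting value. N3 carries -0.36 e on N3 at the reactant end of the path, and then -0.22 e on N3 at the transition state. N2 carries -0.12 e on N2 at the reactant end of the path, and then -0.06 e on N2 at the transition state.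

How far have the bonds come? At the saddle point I read an N3-N2 bond order of 0.55, a C4-N6 bond order of 1.22 and an N3-C4 bond order of 1.35. The azide end of the chain has an N1-N2 bond order of 2.00. N3-N2 has made 47% of its change in bond order.

On the look of the saddle point: the blind forecast that the transition state would be central holds: this is a central transition state.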